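`c1ccc(O[C@H:6]2[CH:9]=[N:7][CH2:5]2)cc1`

The bonds at stake are C6-C5, C6-C9, N7-C5 and C9-N7, and they stand in `c1ccc(O[C@H:6]2[CH:9]=[N:7][CH2:5]2)cc1>>c1ccc(O/[CH:6]=[CH:9]/[N:7]=[CH2:5])cc1`. C6-C5 breaks. C6-C9 rises to a double bond, N7-C5 rises to a double bond, and C9-N7 drops to a single bond. The reactant as drawn carries a four-membered ring with a phenoxy group on one ring carbon, and the product as drawn is an open chain that keeps this group. The phenyl ring and its link to oxygen are drawn alike on both sides.

As drawn, from left to right, this step is a four-electron ring opening of a 1-azetine.

Two matters are open. How high is the saddle point between these two structures, and does its height stay the same from one kind of energy to the next? Where does the product stand relative to the reactant?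

Any figure needs its convention. The level is ωB97M-V/def2-TZVP//B3LYP-D3(BJ)/def2-SVP in the gas phase and the energies are given in electronic energy, unless something else is named; a barrier is counted from the reactant at its lowest located minimum. For this step the calculation finds a barrier in electronic energy above the reactant at its lowest located minimum at ωB97M-V/def2-TZVP//B3LYP-D3(BJ)/def2-SVP in the gas phase that comes to 30.9 kcal/mol. Vibrations enter next, and the step carries a barrier in electronic energy with zero-point energy above the reactant at its lowest located minimum at ωB97M-V/def2-TZVP//B3LYP-D3(BJ)/def2-SVP in the gas phase that comes to 29.2 kcal/mol. Thermal terms then give a barrier in enthalpy above the reactant at its lowest located minimum at ωB97M-V/def2-TZVP//B3LYP-D3(BJ)/def2-SVP in the gas phase that comes to 29.2 kcal/mol. The next kind of energy gives a barrier in free energy (harmonic, 1 atm) above the reactant at its lowest located minimum at ωB97M-V/def2-TZVP//B3LYP-D3(BJ)/def2-SVP in the gas phase that comes to 29.1 kcal/mol. With a new treatment of the low modes, the same saddle point has a barrier in free energy (low modes after Grimme, 1 atm) above the reactant at its lowest located minimum at ωB97M-V/def2-TZVP//B3LYP-D3(BJ)/def2-SVP in the gas phase that comes to 29.2 kcal/mol.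

The standard state remains to be changed. The standard state of a free energy is the reference pressure or concentration assigned to each species, and for dissolved species it is a fixed concentration. The harmonic treatment on this reference gives a barrier in free energy (harmonic, 1 M) above the reactant at its lowest located minimum at ωB97M-V/def2-TZVP//B3LYP-D3(BJ)/def2-SVP in the gas phase that comes to 29.1 kcal/mol. The final kind of energy gives a barrier in free energy (low modes after Grimme, 1 M) above the reactant at its lowest located minimum at ωB97M-V/def2-TZVP//B3LYP-D3(BJ)/def2-SVP in the gas phase that comes to 29.2 kcal/mol. Seen as a shift, going from electronic energy to free energy (low modes after Grimme, 1 M) at B3LYP-D3(BJ)/def2-SVP in the gas phase lowers the barrier, counted from the reactant at its lowest located minimum, by 1.7 kcal/mol.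

What remains is where the step leads. The step ends with a reaction energy of -2.1 kcal/mol in electronic energy between the minima at the two ends of the path at ωB97M-V/def2-TZVP//B3LYP-D3(BJ)/def2-SVP in the gas phase. The path also has a reaction energy of -7.8 kcal/mol in electronic energy between the minima at the two ends of the path at B3LYP-D3(BJ)/def2-SVP in the gas phase.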